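`Clc1cccc([C:7]#[N+:2][O-:1])c1.COC(=O)[C:8]#[C:6]C(F)(F)F`

I start where the forecaster started. The forecaster pictured a three-atom unit, O1 through N2 to C7, adding across the triple bond of the other molecule in a single ring closure. Let me fix the names before going on. In the calculation, partner A is `[O-:1][N+:2]#[C:7]c1cccc(Cl)c1`, which bears O1, N2 and C7, and partner B is `COC(=O)[C:8]#[C:6]C(F)(F)F`, which bears C6 and C8. I read the rest off the drawings. C7 carries the chlorophenyl ring. C8 carries the ester group. C6 carries the trifluoromethyl group. C7-C6 forms and O1-C8 forms, and no bond is lost outright. The product is a five-membered ring holding one oxygen and one nitrogen.

Now the reasoning toward the guesses. The forecaster reasoned that the ester and the trifluoromethyl group should pull the empty orbital of partner B down. It reasoned that the filled orbital of partner A would therefore donate into it. The forecaster mistook C7 for the nucleophilic end, which in a nitrile oxide is the oxygen, and thought that the larger accepting lobe would lie on C6. So the carbon-carbon contact was expected to be the tighter one, and the contact from oxygen was expected to be noticeably longer. The forecaster judged that the chlorophenyl group should matter little beside this. The forecaster argued that a strongly activated alkyne and a very stable ring product should bring a low barrier. It reasoned that both forming bonds would still be long at the saddle point, so that the transition state should be early.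

That is the forecast. I move to the geometry. The reacting atoms form a ring of five at the saddle point. I take the carbon-carbon contact. The optimised saddle point has C7-C6 measuring 2.22 Å at the transition state. On that distance, the forecast of 2.20 Å for C7-C6 was 0.02 Å too short, which counts as a hit. I commit to that and go to the oxygen end. There the same structure has O1-C8 measuring 2.28 Å. The forecast of 2.50 Å for O1-C8 was 0.22 Å too long. For scale I note the end of the path, with C7-C6 measuring 1.44 Å at the product end of the path and O1-C8 measuring 1.34 Å.

Next question: which way does charge flow? I need a convention for this: the bond orders are of Wiberg's kind, in the IAO basis and the charges are IAO charges, at B3LYP-D3(BJ)/def2-SVP. For the orbitals, the gap from the HOMO of partner A to the LUMO of partner B at B3LYP-D3(BJ)/def2-SVP, 4.6 eV, is smaller than the gap from the HOMO of partner B to the LUMO of partner A at B3LYP-D3(BJ)/def2-SVP, 6.6 eV. At the saddle point, partner A has given up 0.10 e of charge at the transition state.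

How far have the bonds come? I check each. C7-C6 has covered 22% of the way to its product bond order at the transition state. O1-C8 has covered 17% of the way to its product bond order. Across the pair, the two forming bonds have made 20% of their change in bond order on average. The old multiple bonds are still there, with C7-N2 with a bond order of 2.10 and C6-C8 with a bond order of 2.48. As to where the saddle point lies on the path, the blind forecast that the transition state would be early holds: this is an early transition state. I also note that along the path the bonds change in one stage.

Only the energies are left. One convention before them: what follows is enthalpy at ωB97M-V/def2-TZVP on geometries from B3LYP-D3(BJ)/def2-SVP in the gas phase wherever nothing else is named, with each barrier counted from the complex of the two partners. I look at the whole step, and the calculation gives a -78.9 kcal/mol reaction energy in enthalpy between the minima at the two ends of the path at ωB97M-V/def2-TZVP//B3LYP-D3(BJ)/def2-SVP in the gas phase. Then the climb. How much depends on the method? I look at one other functional, which yields a barrier in enthalpy above the complex of the two partners at ωB97X-D/6-311+G(d,p)//B3LYP-D3(BJ)/def2-SVP in the gas phase that comes to 17.3 kcal/mol. A second one yields a barrier in enthalpy above the complex of the two partners at PBE0-D3(BJ)/def2-TZVP//B3LYP-D3(BJ)/def2-SVP in the gas phase that comes to 13.5 kcal/mol. The reference value is a barrier in enthalpy above the complex of the two partners at ωB97M-V/def2-TZVP//B3LYP-D3(BJ)/def2-SVP in the gas phase that comes to 15.8 kcal/mol. Against this number, the blind forecast of 11.0 kcal/mol for the barrier in enthalpy above the complex of the two partners at ωB97M-V/def2-TZVP//B3LYP-D3(BJ)/def2-SVP in the gas phase was 4.8 kcal/mol too low.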